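In `[C-:6]#[N+:8][c:1]1ccc(Cc2ccccc2)cc1` the ring carbon C1 carries the isocyano group through N8, and the terminal carbon C6 is bonded to N8 alone. As drawn, N8 bears a formal positive charge and C6 a formal negative one. A benzyl group stands para to C1 on the same ring, and its methylene carbon links a second, unsubstituted phenyl ring. Neither the methylene carbon nor the second ring is bonded to a reacting atom. Between the two sides, C1-N8 breaks and C1-C6 forms, which leaves C6 between C1 and N8 in `N#Cc1ccc(Cc2ccccc2)cc1`. The step drawn here, read from left to right, is a rearrangement of an isocyanide to a nitrile.

The forecaster pictured a unimolecular shift of the aryl group across the carbon-nitrogen triple bond. The forecaster reasoned that this triple bond must bend on the way up, and that the ring should assist by donating electron density from its pi system. The forecaster judged the benzyl group too remote to alter this much. The step should then behave like that of a simple aryl isocyanide. For the overall energy, the forecaster argued that a strong preference for the nitrile should set the balance. It reasoned that the carbon-nitrogen triple bond should be stronger in the nitrile and that C1-C6 should be more robust than the C1-N8 bond it replaces. It expected conjugation of the cyano group with the ring to add slightly to this.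

For what follows, the level is ωB97M-V/def2-TZVP//B3LYP-D3(BJ)/def2-SVP in the gas phase and the energies are given in electronic energy, unless something else is named; a barrier is counted from the reactant at its lowest located minimum. The calculation finds a barrier in electronic energy above the reactant at its lowest located minimum at ωB97M-V/def2-TZVP//B3LYP-D3(BJ)/def2-SVP in the gas phase that comes to 37.1 kcal/mol. The blind forecast of 38.0 kcal/mol for the barrier in electronic energy above the reactant at its lowest located minimum at ωB97M-V/def2-TZVP//B3LYP-D3(BJ)/def2-SVP in the gas phase was 0.9 kcal/mol too high, which counts as a hit. Between the two end points of the step stands a -20.0 kcal/mol reaction energy in electronic energy between the separate, relaxed molecules of the two sides at ωB97M-V/def2-TZVP//B3LYP-D3(BJ)/def2-SVP in the gas phase. The blind forecast of -22.0 kcal/mol for the reaction energy in electronic energy between the separate, relaxed molecules of the two sides at ωB97M-V/def2-TZVP//B3LYP-D3(BJ)/def2-SVP in the gas phase was 2.0 kcal/mol too low, which counts as a hit.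

The saddle point itself can then be held fixed while the method of the energy is varied: with the saddle point and the minima on both sides kept as optimised at B3LYP-D3(BJ)/def2-SVP, the barrier in electronic energy above the reactant at its lowest located minimum in the gas phase comes to 42.0 kcal/mol at B3LYP-D3(BJ)/def2-SVP, 39.2 kcal/mol at B3LYP-D3(BJ)/def2-TZVP, 38.0 kcal/mol at M06-2X/def2-TZVP, 42.1 kcal/mol at ωB97X-D/def2-SVP and 37.1 kcal/mol at ωB97M-V/def2-TZVP. Taken against the level that supplied the geometries, in electronic energy in the gas phase, the change from B3LYP-D3(BJ)/def2-SVP to B3LYP-D3(BJ)/def2-TZVP//B3LYP-D3(BJ)/def2-SVP lowers the barrier, counted from the reactant at its lowest located minimum, by 2.8 kcal/mol. Starting again from that reference, in electronic energy in the gas phase, the change from B3LYP-D3(BJ)/def2-SVP to M06-2X/def2-TZVP//B3LYP-D3(BJ)/def2-SVP lowers the barrier, counted from the reactant at its lowest located minimum, by 4.0 kcal/mol. Last among the levels, in electronic energy in the gas phase, the change from B3LYP-D3(BJ)/def2-SVP to ωB97X-D/def2-SVP//B3LYP-D3(BJ)/def2-SVP moves the barrier, counted from the reactant at its lowest located minimum, by 0.0 kcal/mol, which counts as about the same.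

The medium is varied at the end. For the polar of the two solvents, going from the gas phase to a conductor-like polarizable continuum model of acetonitrile at B3LYP-D3(BJ)/def2-SVP, in electronic energy, moves the barrier, counted from the reactant at its lowest located minimum, by 0.1 kcal/mol, which counts as about the same, and going from the gas phase to the SMD (solvation model based on density) continuum model of acetonitrile at B3LYP-D3(BJ)/def2-SVP, in electronic energy, moves the barrier, counted from the reactant at its lowest located minimum, by 0.6 kcal/mol, which counts as about the same. For the other solvent, going from the gas phase to a conductor-like polarizable continuum model of toluene at B3LYP-D3(BJ)/def2-SVP, in electronic energy, moves the barrier, counted from the reactant at its lowest located minimum, by 0.1 kcal/mol, which counts as about the same, and going from the gas phase to the SMD (solvation model based on density) continuum model of toluene at B3LYP-D3(BJ)/def2-SVP, in electronic energy, moves the barrier, counted from the reactant at its lowest located minimum, by 0.3 kcal/mol, which counts as about the same.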